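`CO/[CH:3]=[CH:6]/[CH:8]=[CH:7]/CCC/[CH:1]=[CH:4]/Cl`

Notes on this one, starting from the drawing. A methoxy group sits on C3 and a chlorine on C4. C3 and C6 share a double bond, C8 and C7 share another, and a single bond joins C6 to C8, so C3, C6, C8 and C7 make up the diene. C1 and C4 share the remaining double bond, and a chain of three methylene carbons ties C7 to C1.

The reaction as drawn: `CO/[CH:3]=[CH:6]/[CH:8]=[CH:7]/CCC/[CH:1]=[CH:4]/Cl>>CO[C@@H:3]1[CH:6]=[CH:8][C@@H:7]2CCC[C@H:1]2[C@@H:4]1Cl`.

As drawn, from left to right, this step is an intramolecular Diels-Alder reaction.

Two bonds form, C3-C4 and C7-C1. C6-C8 rises to a double bond, while C3-C6, C8-C7 and C4-C1 drop to single bonds. The product has a six-membered ring fused to a five-membered ring. The path here is trans: at the saddle point the ring fusion is trans.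

Now what one would expect from these structures alone. The forecaster reasoned that the methoxy group on C3 would push density through the diene toward C7. It reasoned that the tether would pre-organise the C7-C1 contact, so C7-C1 should change ahead of C3-C4. The path should still run in one stage, with no intermediate behind the saddle point. The forecaster reasoned that a step neither strongly exothermic nor strongly polarised should have its transition state midway between reactant and product. It reasoned that the chlorine on C4 would activate the double bond only weakly, so the barrier should stand above that of a well-matched intermolecular case.

On to the path itself. What follows is electronic energy at B3LYP-D3(BJ)/def2-SVP in the gas phase, with each barrier counted from the minimum at the reactant end of the path, wherever nothing else is named. By bond order is meant the Wiberg bond order in the IAO basis, by charge the IAO charge.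

The atoms to watch are C3, C4, C7 and C1. 23% of the way along the stretch of the path in which the bonds change, the electronic energy at B3LYP-D3(BJ)/def2-SVP in the gas phase lies 16.7 kcal/mol above the minimum at the reactant end of the path; C3-C4 measures 2.54 Å (bond order 0.11), C7-C1 measures 2.36 Å (0.15).

Where does the transition state lie? The transition state is reached at 46% of the stretch of the path in which the bonds change. The blind forecast that the transition state would be central does not hold: judged by how far the bond changes have come at the transition state, 38% on average (under 40% early, over 60% late), the transition state is early; the per cent of the stretch says where it lies on the way, which is another measure.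

How high is that saddle point? The calculation gives a barrier that comes to 26.3 kcal/mol in electronic energy above the minimum at the reactant end of the path at ωB97M-V/def2-TZVP//B3LYP-D3(BJ)/def2-SVP in the gas phase. Beside it stands a barrier that comes to 22.1 kcal/mol in electronic energy above the minimum at the reactant end of the path at B3LYP-D3(BJ)/def2-SVP in the gas phase. The blind forecast of 25.0 kcal/mol for the barrier in electronic energy above the minimum at the reactant end of the path at B3LYP-D3(BJ)/def2-SVP in the gas phase was 2.9 kcal/mol too high.

Turning to the sequence of the two new bonds, the blind forecast that C7-C1 would change before C3-C4 along the path stays open: the calculation does not settle it. The forecast that the path would run in one stage holds: the path has a single stage.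

Then back to C3-C4 and C7-C1, at the far edge of the stretch. 100% of the way along the stretch of the path in which the bonds change, the electronic energy at B3LYP-D3(BJ)/def2-SVP in the gas phase lies 13.7 kcal/mol below the minimum at the reactant end of the path; C3-C4 measures 1.71 Å (bond order 0.89), C7-C1 measures 1.59 Å (0.94).

At 100% of that stretch the path is not yet at its end: the energy there lies 15.9 kcal/mol above the minimum at the product end of the path. The whole step carries a reaction energy that comes to -29.6 kcal/mol in electronic energy between the minima at the two ends of the path at B3LYP-D3(BJ)/def2-SVP in the gas phase.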